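Look first at the reactant, `C[C:2]1(C)[C:5](=[O:8])NO[CH2:9]1`, and at what sits on the reacting atoms. C2 is a quaternary carbon: it carries two methyl groups, and its other two neighbours are the carbonyl carbon C5 and the methylene carbon C9. C5 bears the oxygen O8 and the ring nitrogen. C9 is joined to the ring oxygen, which in turn is joined to the nitrogen. You are looking at a ring of five atoms.

Now the product, `C[C:2]1(C)[O:8][C:5]12NO[CH2:9]2`. What has to happen? C2-C9 breaks, C9-C5 forms, and C2-O8 forms. C5-O8 drops to a single bond. C5 becomes a spiro carbon shared by a ring of three atoms and a ring of four atoms. In the three-membered one it stands with C2 and O8, in the other with C9, the ring oxygen and the nitrogen.

What would you expect from the drawings alone? A forecaster who saw only the structures expected the methylene carbon to detach from the quaternary carbon before bonding to the carbonyl carbon. It reasoned that the two methyl groups would steady positive character left on the quaternary carbon. The forecaster pictured the oxygen swinging in during the departure, and it thought that the new carbon-carbon bond would come only at the very end. The forecaster concluded that oxygen closure and then carbon migration would give a path in two stages over one transition state. The forecaster judged the product to be costly, so the transition state should lie late. The barrier was expected to be very large, since the amide conjugation would be given up and an unactivated carbon-carbon bond would have to break.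

Now walk the path from the reactant end. Two conventions, so that you know what you are hearing: what follows is electronic energy at B3LYP-D3(BJ)/def2-SVP in the gas phase wherever nothing else is named, with each barrier counted from the minimum at the reactant end of the path, and the bond orders are of Wiberg's kind, in the IAO basis.

Where is the top? Keep your eye on the four reacting atoms, which there form a ring of four atoms: at 58% of the stretch of the path in which the bonds change the electronic energy at B3LYP-D3(BJ)/def2-SVP in the gas phase is 97.1 kcal/mol above the minimum at the reactant end of the path, with C9-C5 at 1.65 Å (bond order 0.75), C2-O8 at 2.29 Å (0.25), C2-C9 at 2.48 Å (0.09). As the height of this step the calculation gives a barrier of 97.1 kcal/mol in electronic energy above the minimum at the reactant end of the path at B3LYP-D3(BJ)/def2-SVP in the gas phase. A single-point energy on the same geometry yields a barrier of 96.8 kcal/mol in electronic energy above the minimum at the reactant end of the path at ωB97M-V/def2-TZVP//B3LYP-D3(BJ)/def2-SVP in the gas phase. On the height, then: the blind forecast of 85.0 kcal/mol for the barrier in electronic energy above the minimum at the reactant end of the path at B3LYP-D3(BJ)/def2-SVP in the gas phase came out 12.1 kcal/mol too low.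

And the position of the top? The blind forecast that the transition state would be late holds: judged by how far the bond changes have come, the transition state is late.

What remains to be looked at beyond the top? Watch the oxygen and the quaternary carbon near the product end of the stretch: at 98% of the stretch of the path in which the bonds change the electronic energy at B3LYP-D3(BJ)/def2-SVP in the gas phase is 74.4 kcal/mol above the minimum at the reactant end of the path, with C9-C5 at 1.52 Å (bond order 0.96), C2-O8 at 1.72 Å (0.75), C2-C9 at 2.65 Å (0.01).

Do the bonds change one after the other? For the oxygen the answer is clear: along the path C2-O8 lags behind C9-C5. So the forecast that the oxygen would close before the new carbon-carbon bond formed does not hold. The same oxygen contact can be set against the breaking bond, and along the path C2-C9 changes before C2-O8.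

That leaves the two carbon-carbon bonds. The blind forecast that C2-C9 would change before C9-C5 along the path has the numbers leaning for it: the bond orders at the top put C2-C9 ahead, though it does not lead by enough on every measure for a firm call.

Last, the shape of the path as a whole: the forecast that the path would run in two stages does not hold: the path has a single stage.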